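Question: how high is the barrier of the step `[H]/[N:2]=[CH:8]\O.C/[CH:5]=[C:3](/C)[NH2:6]>>[H]/[N:6]=[C:3](\C)[CH:5](C)[CH:8](O)[NH2:2]`, and how does the number depend on the level at which it is evaluated?

Answer. Read the drawn structures to begin with. In `[H]/[N:2]=[CH:8]\O` the carbon C8 carries a hydroxyl group and one hydrogen and is joined by a double bond to N2, which bears a hydrogen of its own. In `C/[CH:5]=[C:3](/C)[NH2:6]` the carbon C5 carries a methyl group and one hydrogen and is joined by a double bond to C3. C3 holds a second methyl group and the amino nitrogen N6, and H6 is one of the hydrogens on N6. In the product `[H]/[N:6]=[C:3](\C)[CH:5](C)[CH:8](O)[NH2:2]` C5 is bonded to C8 and the former H6 sits on N2. Two bonds form, C5-C8 and H6-N2, and one breaks, N6-H6. Along with that, C3-C5 drops to a single bond, C3-N6 rises to a double bond, and C8-N2 drops to a single bond. At the saddle point the reacting atoms H6, N2, C8, C5, C3 and N6 form a ring of six atoms.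

The saddle point and the minima on both sides of it were optimised at B3LYP-D3(BJ)/def2-SVP in the gas phase; every other level is a single point on those geometries. What does the climb from the two molecules to this ring cost at the geometry's own level? What do the three other levels make of it? By how much does each differ from the geometry's own level?

A convention comes before the energies: what follows is electronic energy at B3LYP-D3(BJ)/def2-SVP in the gas phase wherever nothing else is named, with each barrier counted from the separated molecules. For the barriers themselves, on the geometries optimised at B3LYP-D3(BJ)/def2-SVP, the saddle point's and those of the minima on both sides, the barrier in electronic energy above the separated molecules in the gas phase comes to 18.7 kcal/mol at B3LYP-D3(BJ)/def2-SVP, 25.7 kcal/mol at B3LYP/def2-SVP, 25.6 kcal/mol at M06-2X/def2-TZVP and 27.1 kcal/mol at ωB97M-V/def2-TZVP.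

Now the shifts, in the same order of levels. With the dispersion term left off, in electronic energy in the gas phase, the change from B3LYP-D3(BJ)/def2-SVP to B3LYP/def2-SVP//B3LYP-D3(BJ)/def2-SVP raises the barrier, counted from the separated molecules, by 7.0 kcal/mol. For the next level, in electronic energy in the gas phase, the change from B3LYP-D3(BJ)/def2-SVP to M06-2X/def2-TZVP//B3LYP-D3(BJ)/def2-SVP raises the barrier, counted from the separated molecules, by 6.9 kcal/mol. For the remaining one, in electronic energy in the gas phase, the change from B3LYP-D3(BJ)/def2-SVP to ωB97M-V/def2-TZVP//B3LYP-D3(BJ)/def2-SVP raises the barrier, counted from the separated molecules, by 8.4 kcal/mol.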